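Look at what the forecaster had to work with: the drawn structures and the bonds that change, and not one number from the calculation. You sit in the same seat today. Here is the step as drawn: `c1(c(-n2c3c(c(c2)C#N)c(c[c:4](n3)[Cl:8])C)ccc(C(C)C)c1)Br.c1cc[n-:7]n1>>n1[c:4](cc(C)c2c1n(-c1ccc(C(C)C)cc1Br)cc2C#N)-[n:7]1cccn1.[Cl-:8]`. The change drawn is an attack by an anion at an aromatic carbon that carries a halogen. Now read the labels. In the substrate C4 carries Cl8, and in the pyrazolide N7 carries the formal negative charge. C4-N7 forms and C4-Cl8 breaks. The substrate also bears a methyl group, a cyano group and a bromoaryl group.

What would you weigh at C4? The forecaster reasoned that the ring nitrogen beside C4 would take up negative charge as the nucleophile added. It thought the cyano group would pull electron density across the fused system. It expected the fused pyrrole nitrogen and the methyl group to work against both. The forecaster judged the pyrazolide a stabilized anion and a moderate nucleophile. The forecaster pictured a transition state with the carbon-nitrogen bond largely formed. It expected the carbon-chlorine bond to be stretched beyond its normal length. The forecaster reasoned that the bound partners would pay real energy to concentrate charge on the ring, and that the ring nitrogen and the cyano group would recover part of it. The forecaster concluded with one figure for the barrier and one for each length.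

Now to the calculation. Energies and geometries were taken from OrbMol v2, a neural network potential. Values are gas-phase free energy (298 K, 1 atm, low modes after Grimme), measured from the two partners' complex, save where noted.

How high is the climb? The calculation gives the step a barrier of 16.5 kcal/mol. The blind forecast of 15.0 kcal/mol for the barrier came out 1.5 kcal/mol too low. Across the whole step you then have a reaction energy of -28.2 kcal/mol from the first minimum to the last, where the products stay together as one complex. The path began from a single starting conformer.

What about the two bonds? The charges and the Wiberg bond orders are from GFN2-xTB. Take the new bond. The saddle point shows a C4-N7 separation of 1.95 Å at the saddle. The guess of 1.90 Å for C4-N7 came out 0.05 Å too short. The product shows C4-N7 of length 1.41 Å at the path's end. For the same bond, the saddle point has a bond order of 0.40 for C4-N7 in the transition structure.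

And the two partners? The pyrazolide has given up charge at the saddle point, and the substrate has taken up charge at the saddle point.

Turn to the bond to chlorine. The reactant shows a C4-Cl8 distance of 1.75 Å at the start of the path. The saddle point has a bond order of 0.90 for C4-Cl8 at the saddle point, alongside C4-Cl8 at 1.79 Å in the transition state. The forecast of 2.10 Å for C4-Cl8 came out 0.31 Å too long. The potential was fitted to ωB97M-V in def2-TZVPD. To agree with DFT on similar steps, the energy of the saddle point was lowered by three tenths of a kcal/mol.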